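In `C/[N+:6]([CH2-:9])=[CH:2]/C.CS[C:1]#[C:5]C>>CS[C:1]1=[C:5](C)[CH2:9][N:6](C)[C@@H:2]1C` the reactant `[CH2-:9]/[N+:6](C)=[CH:2]\C` offers three atoms, C2, N6 and C9, to the alkyne `C[C:5]#[C:1]SC`. As drawn, N6 bears a formal positive charge and a methyl group, C9 is a methylene end with a formal negative charge, and C2 carries a methyl group and a double bond to N6. On the alkyne, C5 carries a methyl group and C1 the methylthio group. Two bonds form, C2-C1 and C9-C5, and close the five-membered ring of `CS[C:1]1=[C:5](C)[CH2:9][N:6](C)[C@@H:2]1C`; C2-N6 drops to a single bond, and C1-C5 goes from triple to double. The alkyne of the other member, `C[C:5]#[C:1]C(F)(F)F`, has the trifluoromethyl group on C1 in place of the methylthio group, and nothing else differs. The group that varies stands directly on a reacting atom, at one end of the forming bond C2-C1, and C5 lies next to it.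

The forecaster pictured the ylide as an electron-rich partner with a high-lying filled orbital. The forecaster reasoned that the barrier would depend mainly on how low the empty orbital of the alkyne lay. It expected the trifluoromethyl group to lower that orbital considerably and to ease the bond formation. It thought the methylthio group would not lower that orbital much and would push electron density back toward the ylide. It expected the trifluoromethyl member to have the lower barrier, by a margin typical of swapping a near-neutral group for a strong acceptor.

The setting, unless another is named: electronic energy, ωB97M-V/def2-TZVP//B3LYP-D3(BJ)/def2-SVP, the gas phase, with a barrier measured from the separated molecules. On the direction of the effect, the blind forecast that the trifluoromethyl member would have the lower barrier holds: the barrier in electronic energy above the separated molecules at ωB97M-V/def2-TZVP//B3LYP-D3(BJ)/def2-SVP in the gas phase for the methylthio member, -0.4 kcal/mol, is higher than that for the trifluoromethyl member, -3.4 kcal/mol. The blind forecast of 5.0 kcal/mol for the gap by which the trifluoromethyl member would lie below the other, both barriers taken in electronic energy above the separated molecules at ωB97M-V/def2-TZVP//B3LYP-D3(BJ)/def2-SVP in the gas phase, came out 2.0 kcal/mol too large, which counts as a hit. In the calculation, across the pair, the barrier in electronic energy above the separated molecules at ωB97M-V/def2-TZVP//B3LYP-D3(BJ)/def2-SVP in the gas phase of the methylthio member lies 3.0 kcal/mol above that of the trifluoromethyl member.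

Attention turns to the two transition states, where the reacting atoms form a ring of five atoms in each member. The question starts at the bond that ends on C1. The optimised structures have C2-C1 at 2.54 Å at the transition state of the trifluoromethyl member, next to C2-C1 at 2.57 Å at the transition state of the methylthio member. The bond at the other end of the alkyne comes next, and C9-C5 at the transition state of the trifluoromethyl member, 2.58 Å, is longer than that bond at the transition state of the methylthio member, 2.43 Å. Within each member, C9-C5 at the transition state of the trifluoromethyl member, 2.58 Å, is longer than C2-C1, 2.54 Å, and C9-C5 at the transition state of the methylthio member, 2.43 Å, is shorter than C2-C1, 2.57 Å. The bond orders are of Wiberg's kind, in the IAO basis, at B3LYP-D3(BJ)/def2-SVP. The two members are about the same in the share of its change in bond order that C2-C1 has made and the share of its change in bond order that C9-C5 has made, all at the transition state. At the transition state of the trifluoromethyl member, C9-C5 and C2-C1 are about equally far along. Along the path, the transition state is early in both members.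

At the end of the path stand the two rings `CSC1=C(C)CN(C)[C@@H]1C` and `CC1=C(C(F)(F)F)[C@H](C)N(C)C1`, and the reaction energy in electronic energy between the separate, relaxed molecules of the two sides at ωB97M-V/def2-TZVP//B3LYP-D3(BJ)/def2-SVP in the gas phase for the methylthio member, -85.4 kcal/mol, is higher than that for the trifluoromethyl member, -89.5 kcal/mol. Which distance at the transition state goes along with the barrier in this pair?

In this pair the lower barrier in electronic energy above the separated molecules at ωB97M-V/def2-TZVP//B3LYP-D3(BJ)/def2-SVP in the gas phase goes with the longer C9-C5 distance at the transition state.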